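`C[N:8]=[C:9]=[N:3]c1ccc(F)cc1.[O:4]=[CH:7][OH:5]`

The carbon C9 stands between two nitrogens and is joined to each by a double bond. N8 carries a methyl group, and N3 carries a para-fluorophenyl ring. In the acid, C7 bears a hydrogen, the double-bonded O4 and the oxygen O5, and O5 holds the hydrogen H5.

The step as drawn is `C[N:8]=[C:9]=[N:3]c1ccc(F)cc1.[O:4]=[CH:7][OH:5]>>C/[N:8]=[C:9](/[NH:3]c1ccc(F)cc1)[O:4][CH:7]=[O:5]`. Two bonds form, C9-O4 and N3-H5, and O5-H5 breaks. C7-O5 rises to a double bond, while O4-C7 and N3-C9 each drop to a single bond. The step drawn here, read from left to right, is an addition of a carboxylic acid to a carbodiimide over a ring of six, giving the O-acylisourea.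

What remains open is the height of the barrier at this one saddle point. How high is it, and what becomes of the number when the kind of energy or the level of theory changes while the geometry stays fixed?

One convention has to stand before any number. Unless something else is named, barriers are counted from the complex of the two partners and given in electronic energy, in the gas phase, at ωB97M-V/def2-TZVP//B3LYP-D3(BJ)/def2-SVP. The calculation finds a barrier of 17.2 kcal/mol above the complex of the two partners, in electronic energy at ωB97M-V/def2-TZVP//B3LYP-D3(BJ)/def2-SVP in the gas phase.

What does each further kind of energy give? Zero-point energy enters next, and the computed saddle point has a barrier of 15.1 kcal/mol above the complex of the two partners, in electronic energy with zero-point energy at ωB97M-V/def2-TZVP//B3LYP-D3(BJ)/def2-SVP in the gas phase. Enthalpy comes then, with a barrier of 14.4 kcal/mol above the complex of the two partners, in enthalpy at ωB97M-V/def2-TZVP//B3LYP-D3(BJ)/def2-SVP in the gas phase. The step to free energy brings a barrier of 16.9 kcal/mol above the complex of the two partners, in free energy (harmonic, 1 atm) at ωB97M-V/def2-TZVP//B3LYP-D3(BJ)/def2-SVP in the gas phase. With the low modes treated after Grimme, the same saddle point has a barrier of 16.2 kcal/mol above the complex of the two partners, in free energy (low modes after Grimme, 1 atm) at ωB97M-V/def2-TZVP//B3LYP-D3(BJ)/def2-SVP in the gas phase.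

The standard state of a free energy for dissolved species is the reference concentration at which each species is counted. On that reference, the harmonic treatment brings a barrier of 16.9 kcal/mol above the complex of the two partners, in free energy (harmonic, 1 M) at ωB97M-V/def2-TZVP//B3LYP-D3(BJ)/def2-SVP in the gas phase. The treatment after Grimme brings a barrier of 16.2 kcal/mol above the complex of the two partners, in free energy (low modes after Grimme, 1 M) at ωB97M-V/def2-TZVP//B3LYP-D3(BJ)/def2-SVP in the gas phase.

What do other levels of theory give on the same geometries? The barrier in electronic energy above the complex of the two partners in the gas phase, always with the saddle point and the minima on both sides as optimised at B3LYP-D3(BJ)/def2-SVP, comes to 15.4 kcal/mol at B3LYP-D3(BJ)/def2-SVP, 18.2 kcal/mol at M06-2X/def2-TZVP, 15.4 kcal/mol at PBE0-D3(BJ)/def2-TZVP, 18.1 kcal/mol at ωB97X-D/def2-TZVP and 17.2 kcal/mol at ωB97M-V/def2-TZVP.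

How does each compare with the level of the geometries themselves? Taking the comparisons one at a time, in electronic energy in the gas phase, the change from B3LYP-D3(BJ)/def2-SVP to M06-2X/def2-TZVP//B3LYP-D3(BJ)/def2-SVP raises the barrier, counted from the complex of the two partners, by 2.8 kcal/mol. Next, in electronic energy in the gas phase, the change from B3LYP-D3(BJ)/def2-SVP to ωB97X-D/def2-TZVP//B3LYP-D3(BJ)/def2-SVP raises the barrier, counted from the complex of the two partners, by 2.7 kcal/mol. For the third comparison, in electronic energy in the gas phase, the change from B3LYP-D3(BJ)/def2-SVP to PBE0-D3(BJ)/def2-TZVP//B3LYP-D3(BJ)/def2-SVP moves the barrier, counted from the complex of the two partners, by 0.0 kcal/mol: the two values count as about the same.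

Where does the step lead?

The step has a reaction energy that comes to -4.3 kcal/mol between the minima at the two ends of the path, in electronic energy at B3LYP-D3(BJ)/def2-SVP in the gas phase.

The step shows a reaction energy that comes to -4.8 kcal/mol between the minima at the two ends of the path, in electronic energy at ωB97M-V/def2-TZVP//B3LYP-D3(BJ)/def2-SVP in the gas phase.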